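At the reactant end of the path, before any bond has started to change, sulfur carries three groups: an oxygen, an aromatic ring and an allyl chain. The reaction as drawn is `Cc1ccc([S@:2]([CH2:5][CH:4]=[CH2:8])=[O:7])cc1>>Cc1ccc([S:2][O:7][CH2:8][CH:4]=[CH2:5])cc1`. The step drawn here, read from left to right, is a [2,3]-sigmatropic rearrangement of an allylic sulfoxide or selenoxide (the Mislow-Evans type).

The reactant is a sulfoxide. As drawn, S2 is doubly bonded to O7 and singly bonded to C5 and to a carbon of the aromatic ring, and it carries a defined configuration. The aromatic ring is a six-membered benzene ring with a methyl group para to sulfur; neither the ring nor its methyl group belongs to the reacting atoms. The allyl chain runs from the methylene carbon C5 through the methine carbon C4 to the methylene end C8, and its double bond lies between C4 and C8. The chain bears no substituent: C5 and C8 each hold two hydrogens, and C4 holds one. O7 has no neighbour other than S2.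

The product keeps the same atoms in a new arrangement. S2 is singly bonded to O7 and still holds the aromatic ring, and its drawing has no configuration mark. O7 is singly bonded to S2 and to C8, and the allyl chain now hangs from oxygen through C8, the carbon at the other end of the chain from C5. The double bond of the chain lies between C4 and C5, and C5 is the methylene end of the product.

In this one step, one bond forms and one breaks: C8-O7 forms and C5-S2 breaks. Three further bonds change their order. C4-C5 rises to a double bond, C8-C4 drops to a single bond, and S2-O7 drops to a single bond. The reacting atoms are S2, O7, C8, C4 and C5, and at the saddle point they form a ring of five atoms.

Counted from the minimum at the reactant end of the path, the energies are electronic, at B3LYP-D3(BJ)/def2-SVP in the gas phase; how far a bond has come is measured by the share made of its change in Wiberg bond order from end to end of the path. The step has a barrier of 11.7 kcal/mol and a reaction energy of -9.2 kcal/mol. At the saddle point C8-O7 measures 2.09 Å (bond order 0.35) and C5-S2 measures 2.49 Å (bond order 0.33). 47%: so far, on the mean, the two forming and breaking bonds have come at the saddle point; over 43 steps of the class, computed alike, the median is 45%, and the middle eight tenths run from 39% to 48%: this step lies at the upper edge of that span, within a point of its end. Up to a reaction energy of -10.6 kcal/mol, their median, these steps make up the more downhill half, with saddle points at a median of 42%; the other half at 47%: in this class the bonds have come less far at the saddle points of the more downhill steps; this step is of the less downhill half. Three classes, computed alike and ordered by their median reaction energies, each with that median and, behind it, the median of how far the bonds have come at its saddle points: a 1,3-dipolar cycloaddition of a nitrile sulfide to an alkyne, 357 steps: -75.0 kcal/mol, 18%; this step's class, 43 steps: -10.6 kcal/mol, 45%; a four-centre elimination of a hydrogen halide, 30 steps: +14.2 kcal/mol, 50%. Within 6 points of the median of this step's class: there lie eight of ten or more of its steps, and so much a next step of the class has to allow for; less far the more downhill that next step is. The def2-SVP basis is too small for the bonds of oxidised sulfur. On the same geometries the more reliable ωB97M-V/def2-TZVP gives this step a barrier of 24.2 kcal/mol and a reaction energy of +0.7 kcal/mol. At ωB97M-V/def2-TZVP the median reaction energy for this step's class would be about -2 kcal/mol in place of -10.6 kcal/mol. At ωB97M-V/def2-TZVP the median reaction energy for the 1,3-dipolar cycloaddition of a nitrile sulfide to an alkyne would be about -83 kcal/mol in place of -75.0 kcal/mol. In solution an allylic sulfoxide is as a rule more stable than its sulfenate, so that rearrangement usually runs slightly uphill.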